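`[Br-:6].C1CC1[CH2:1][Br:9]`

Let us start with the two bonds that matter today: Br6-C1 has to form, and C1-Br9 has to break. Everything else in the molecule keeps its connections as drawn.

Here is the whole reaction with its labels: `[Br-:6].C1CC1[CH2:1][Br:9]>>C1CC1[CH2:1][Br:6].[Br-:9]`. You see a bromide ion, `[Br-]`, and an alkyl bromide, `BrCC1CC1`. What is C1? It is a methylene carbon, bonded to Br9 on one side and to a carbon of a three-membered ring on the other. Now look at the product side. What do you notice? The organic product, `BrCC1CC1`, has the same structure as the starting bromide, and the ion that departs is again a bromide. Only the labels tell you that one bromine has taken the place of the other at C1.

That leaves you with a short list of open questions. Do the two bonds change side by side, or does one of them move while the other waits? Where on the path does the transition state lie? How high is the barrier? And does the path show one climb or several?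

You need a measure for the bonds and a convention for the energies, so let me settle both. For the bonds, the bond orders are of Wiberg's kind, in the IAO basis. For the energies, barriers are counted from the complex of the two partners; the geometries were optimised in that medium too; unless something else is named they are given in electronic energy, in a conductor-like polarizable continuum model of acetonitrile, at B3LYP-D3(BJ)/ma-def2-SVP (with p functions on hydrogen).

Now walk along the path with me, from the reactant end. Stop on the way up and look at C1 and its two bromine neighbours: how long is each contact, and what bond order does each carry? In the calculation, 25% into the stretch of the path in which the bonds change, the electronic energy at B3LYP-D3(BJ)/ma-def2-SVP (with p functions on hydrogen) in a conductor-like polarizable continuum model of acetonitrile stands at 11.1 kcal/mol above the complex of the two partners; Br6-C1 is 3.06 Å long (bond order 0.10), C1-Br9 is 2.46 Å long (0.59).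

Keep your eye on the same three atoms and go on to the top. Where is it? According to the computed path, the transition state lies at 50% of the stretch of the path in which the bonds change. What do the two bromines look like from C1 there? At that place, 50% into the stretch of the path in which the bonds change, the electronic energy at B3LYP-D3(BJ)/ma-def2-SVP (with p functions on hydrogen) in a conductor-like polarizable continuum model of acetonitrile stands at 13.6 kcal/mol above the complex of the two partners; Br6-C1 is 2.77 Å long (bond order 0.29), C1-Br9 is 2.76 Å long (0.30).

How is that saddle point to be classed? Here judged by how far the bond changes have come, the transition state is central.

Now cross over to the product side and ask the same thing again of Br6, C1 and Br9. On this side, 74% into the stretch of the path in which the bonds change, the electronic energy at B3LYP-D3(BJ)/ma-def2-SVP (with p functions on hydrogen) in a conductor-like polarizable continuum model of acetonitrile stands at 11.3 kcal/mol above the complex of the two partners; Br6-C1 is 2.47 Å long (bond order 0.57), C1-Br9 is 3.04 Å long (0.11).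

Set these stops next to one another yourself and read the lengths and bond orders across; that comparison is yours to make.

And the shape of the whole profile? Over its length, the path runs in one stage.

Next, the height. The climb along this path ends in a barrier in electronic energy above the complex of the two partners at B3LYP-D3(BJ)/ma-def2-SVP (with p functions on hydrogen) in a conductor-like polarizable continuum model of acetonitrile that comes to 13.6 kcal/mol. A second treatment of the energy on the same geometries yields a barrier in electronic energy above the complex of the two partners at ωB97M-V/def2-TZVP//B3LYP-D3(BJ)/ma-def2-SVP (with p functions on hydrogen) in a conductor-like polarizable continuum model of acetonitrile that comes to 19.0 kcal/mol.

One question from the list is still open, the one on the sequence of the two bond changes. For an answer you want a marker for each bond. For the breaking bond, C1-Br9 reaches half of its change at 35% of the stretch of the path in which the bonds change. For the forming bond, Br6-C1 reaches half of its change at 65% of that stretch. As for the sequence itself, along the path Br6-C1 lags behind C1-Br9.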